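`CC[B:9](CC)[CH2:3]/[CH:4]=[CH:1]/OC(F)(F)F>>CC[B:9](CC)[C@@H:1](OC(F)(F)F)[CH:4]=[CH2:3]`

`CC[B:9](CC)[CH2:3]/[CH:4]=[CH:1]/Cl>>CC[B:9](CC)[C@H:1](Cl)[CH:4]=[CH2:3]`

One class holds both reactions shown: taken from left to right as drawn, either one is a 1,3-borotropic shift of an allylboron compound.

The trifluoromethoxy member and the chloro member share the boron atom B9 with its two ethyl groups and a chain of three carbons, C3, C4 and C1. On the left-hand side of each reaction, B9 is bonded to the methylene carbon C3, and a double bond joins C4 to C1. On the right-hand side stands an isomer in which B9 is bonded to C1, and C3 is the methylene end of a terminal double bond to C4. In both reactions the bond B9-C1 forms and the bond B9-C3 breaks; C3-C4 rises to a double bond and C4-C1 drops to a single bond. The one group changed from one member to the other is the substituent on C1: a trifluoromethoxy group, bonded through its oxygen, in the trifluoromethoxy member, and a chlorine atom in the chloro member. On both sides that group sits directly on C1, an atom whose bonds change. On the left-hand side, C4 lies between C1 and the boron-bearing C3; on the right-hand side, C1 itself bears B9.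

One definition serves both members: right-hand side less left-hand side, taken between the reactant and the product, each at its lowest located minimum; two reaction energies within 1.0 kcal/mol of each other are too close to call; otherwise the more negative one is named as the lower; what is compared throughout is the electronic reaction energy at B3LYP-D3(BJ)/def2-SVP; in the solvent model no structure is relaxed again: reactants and products stand as optimised in the gas phase.

The trifluoromethoxy member's reaction energy in the gas phase amounts to 0.5 kcal/mol, the chloro member's to -1.8 kcal/mol; the difference comes to 2.3 kcal/mol, and the lower value belongs to the chloro member.

In a conductor-like polarizable continuum model of acetonitrile the trifluoromethoxy member shows a reaction energy of -0.1 kcal/mol, the chloro member one of -1.5 kcal/mol: a difference of 1.4 kcal/mol, and the chloro member lies lower.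

Subtracting the trifluoromethoxy member's reaction energy from the chloro member's gives the energy of a formal exchange: the chloro member's reaction forwards, the trifluoromethoxy member's backwards.

On going from the gas phase to the conductor-like model of acetonitrile the reaction energy of the trifluoromethoxy member shifts by -0.6 kcal/mol, the one of the chloro member by +0.3 kcal/mol; the difference was -2.3 kcal/mol and becomes -1.4 kcal/mol: a change of 0.9 kcal/mol.

Within the class (88 counted pairs from 89 reactions), this change of medium shifts a reaction energy by 0.3 kcal/mol and the difference within a pair by 0.4 kcal/mol, median sizes; in eight pairs out of ten the difference changes by at most 0.7 kcal/mol; a lower member is named in the gas phase in 69 pairs; in the conductor-like model of acetonitrile that member stays lower in 68, gives way in none, and the call is too close in 1; this pair is part of that count.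

On a further pair from this class, no correction is applied: the difference in the gas phase is taken over in the conductor-like model of acetonitrile, and eight times out of ten that misses by 0.7 kcal/mol or less; in 68 of the 69 ranked pairs the lower member stays the same; here the difference is no steadier than a single reaction energy, whose median shift is 0.3 kcal/mol against 0.4 kcal/mol; the counts compare one setting with the other and give no verdict on the continuum model.

Carried over unchanged, this pair's difference would be off by 0.9 kcal/mol, outside the 0.7 kcal/mol allowed; and the chloro member keeps the lower reaction energy from the gas phase to the conductor-like model of acetonitrile.

How often such an estimate holds was counted on some computed cases of the class; for further cases it may hold less often.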